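A forecaster would begin by asking what leaves the ring. The step as drawn is `CC[C:7]1=[CH:3][C@@H:4](C)[N:6]=[N:2][CH2:8]1>>CC[C:7](/[CH:3]=[CH:4]/C)=[CH2:8].[N:6]#[N:2]`. As drawn, from left to right, this step is a retro-Diels-Alder loss of dinitrogen from a 3,6-dihydropyridazine to a diene.

The reactant ring has six members. C3 and C7 hold its carbon-carbon double bond, and N2 and N6 hold the other double bond. C4 carries a methyl group, C7 carries an ethyl group, and C8 is a ring methylene. The bonds C4-N6 and C8-N2 break, and the two nitrogens leave as dinitrogen. On the right stands a diene that keeps the ethyl group on C7.

Where along the path should the transition state sit? The forecaster reasoned that the driving force should be very large. It reasoned that dinitrogen should be an exceptionally stable fragment and that the diene should gain conjugation. The forecaster concluded that the transition state would be early, with the breaking bonds stretched only moderately.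

How high should the climb be? The forecaster argued that the barrier should owe its height to two single bonds weakening at once against a rigid ring. It reasoned that the barrier should stay below that of an all-carbon ring of this kind, since the carbon-nitrogen bonds should be weaker than carbon-carbon ones.

Which bond should stretch further? The forecaster judged that the two breaking bonds would differ. It reasoned that the secondary C4 should carry partial positive or radical character better than the unsubstituted C8. The forecaster expected C4-N6 to be the longer bond of the two at the transition state.

How long is C4-N6? The calculation has C4-N6 at 1.51 Å at the reactant end of the path, and then C4-N6 at 1.86 Å at the transition state. The forecast of 2.18 Å for C4-N6 was 0.32 Å too long.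

How long is C8-N2? The optimised structures have C8-N2 at 1.50 Å at the reactant end of the path, and then C8-N2 at 1.81 Å at the transition state. The forecast of 2.02 Å for C8-N2 was 0.21 Å too long.

By bond order is meant the Wiberg bond order in the IAO basis, by charge the IAO charge, at B3LYP-D3(BJ)/def2-SVP. The two breaking bonds show C4-N6 with a bond order of 0.56 at the transition state and C8-N2 with a bond order of 0.61. Between the nitrogens stands N2-N6 with a bond order of 2.34. The carbon frame, where the diene takes shape, has C4-C3 with a bond order of 1.27, C7-C8 with a bond order of 1.25 and C3-C7 with a bond order of 1.55.

What share of the change is done by then? C4-N6 stands at 40% of its change in bond order, and C8-N2 stands at 37% of its change in bond order. On average the two breaking bonds stand at 38% of their change in bond order. At the transition state, C4-N6 and C8-N2 are about equally far along.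

What kind of path joins the two ends? The path runs in one stage, and along the path C4-N6 and C8-N2 change together. The blind forecast that the transition state would be early holds: this is an early transition state.

What remains is the energy. Energies are given in electronic energy at ωB97M-V/def2-TZVP//B3LYP-D3(BJ)/def2-SVP in the gas phase, unless something else is named, and a barrier is counted from the reactant at its lowest located minimum. The overall step comes with a reaction energy in electronic energy between the separate, relaxed molecules of the two sides at ωB97M-V/def2-TZVP//B3LYP-D3(BJ)/def2-SVP in the gas phase that comes to -35.4 kcal/mol.

What does a continuum of solvent do to the climb? Going from the gas phase to the SMD (solvation model based on density) continuum model of toluene at B3LYP-D3(BJ)/def2-SVP, in electronic energy, raises the barrier, counted from the reactant at its lowest located minimum, by 1.4 kcal/mol. Going from the gas phase to the SMD (solvation model based on density) continuum model of acetonitrile at B3LYP-D3(BJ)/def2-SVP, in electronic energy, raises the barrier, counted from the reactant at its lowest located minimum, by 2.6 kcal/mol.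

How high is the barrier in the gas phase across the methods? Keeping the structures of the saddle point and of the minima on both sides as B3LYP-D3(BJ)/def2-SVP gave them, the barrier in electronic energy above the reactant at its lowest located minimum in the gas phase is 9.8 kcal/mol at B3LYP-D3(BJ)/def2-SVP, 12.6 kcal/mol at M06-2X/6-31G(d), 13.8 kcal/mol at PBE0-D3(BJ)/def2-SVP, 12.5 kcal/mol at PBE0-D3(BJ)/def2-TZVP and 13.3 kcal/mol at ωB97M-V/def2-TZVP. The blind forecast of 32.0 kcal/mol for the barrier in electronic energy above the reactant at its lowest located minimum at ωB97M-V/def2-TZVP//B3LYP-D3(BJ)/def2-SVP in the gas phase was 18.7 kcal/mol too high.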